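Here on the board we have the step as drawn, `C/[N:6]=[C:3](\c1ccc(Br)cc1)[N:2]=[N+:8]=[N-:9]>>C[n:6]1[c:3](-c2ccc(Br)cc2)[n:2][n:8][n:9]1`. C3 carries the bromophenyl group and is joined to both N6 and N2. N6 carries a methyl group, and N2 is the near end of the azide chain, which runs on through N8 to the terminal N9.

As drawn, from left to right, this step is an azide-tetrazole ring closure.

As drawn, one bond forms, N6-N9, and none breaks. The product holds a five-membered ring of one carbon and four nitrogens.

How much does this closure cost? The forecaster reasoned that the price would lie in bending the linear azide until N9 could reach N6. It also expected a charge for turning the azide into the plane of the carbon-nitrogen double bond. The forecaster judged that the bromophenyl group would have a small net effect on the barrier, since it should stabilize both reactant and product.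

Before we write any energy, we fix the convention: barriers are counted from the reactant at its lowest located minimum; unless something else is named they are given in electronic energy, in the gas phase, at ωB97M-V/def2-TZVP//B3LYP-D3(BJ)/def2-SVP. Counted that way, the closure has a 13.8 kcal/mol barrier in electronic energy above the reactant at its lowest located minimum at ωB97M-V/def2-TZVP//B3LYP-D3(BJ)/def2-SVP in the gas phase. The blind forecast of 19.0 kcal/mol for the barrier in electronic energy above the reactant at its lowest located minimum at ωB97M-V/def2-TZVP//B3LYP-D3(BJ)/def2-SVP in the gas phase lies 5.2 kcal/mol over the calculated value.

Let us now walk through the kinds of energy one at a time, beginning from this bare electronic value. Next on the board goes a 13.4 kcal/mol barrier in electronic energy with zero-point energy above the reactant at its lowest located minimum at ωB97M-V/def2-TZVP//B3LYP-D3(BJ)/def2-SVP in the gas phase. Beside it we write a 12.9 kcal/mol barrier in enthalpy above the reactant at its lowest located minimum at ωB97M-V/def2-TZVP//B3LYP-D3(BJ)/def2-SVP in the gas phase. The free-energy entries open with a 14.1 kcal/mol barrier in free energy (harmonic, 1 atm) above the reactant at its lowest located minimum at ωB97M-V/def2-TZVP//B3LYP-D3(BJ)/def2-SVP in the gas phase. Treating the low modes differently brings us to a 13.9 kcal/mol barrier in free energy (low modes after Grimme, 1 atm) above the reactant at its lowest located minimum at ωB97M-V/def2-TZVP//B3LYP-D3(BJ)/def2-SVP in the gas phase.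

The standard state of a dissolved species is the reference to which its free energy refers, a fixed amount per litre in place of a fixed pressure. On that footing we have a 14.1 kcal/mol barrier in free energy (harmonic, 1 M) above the reactant at its lowest located minimum at ωB97M-V/def2-TZVP//B3LYP-D3(BJ)/def2-SVP in the gas phase. The matching entry for the low modes is a 13.9 kcal/mol barrier in free energy (low modes after Grimme, 1 M) above the reactant at its lowest located minimum at ωB97M-V/def2-TZVP//B3LYP-D3(BJ)/def2-SVP in the gas phase.

One question remains about the count, namely where it begins, and the path itself offers a starting point of its own. From that end we read a 13.8 kcal/mol barrier in electronic energy above the minimum at the reactant end of the path at ωB97M-V/def2-TZVP//B3LYP-D3(BJ)/def2-SVP in the gas phase.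

Where does the step lead? The forecaster reasoned that turning a high-energy azide into an aromatic ring with a new sigma bond should outweigh the lost pi bond. It expected the step to run downhill.

The step has a reaction energy of -23.2 kcal/mol in electronic energy between the minima at the two ends of the path at ωB97M-V/def2-TZVP//B3LYP-D3(BJ)/def2-SVP in the gas phase. We also write a reaction energy of -23.2 kcal/mol in electronic energy between the separate, relaxed molecules of the two sides at ωB97M-V/def2-TZVP//B3LYP-D3(BJ)/def2-SVP in the gas phase. Beside these stands a reaction energy of -17.9 kcal/mol in electronic energy between the minima at the two ends of the path at B3LYP-D3(BJ)/def2-SVP in the gas phase. The blind forecast of -15.0 kcal/mol for the reaction energy in electronic energy between the separate, relaxed molecules of the two sides at ωB97M-V/def2-TZVP//B3LYP-D3(BJ)/def2-SVP in the gas phase lies 8.2 kcal/mol over the calculated value.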